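Starting from the two structures alone, what happens along the path of this step, where does its transition state lie and how high is its barrier?

At the reactant end of the path stand the two partners of the reaction `FC(F)(F)[C:3]#[N+:5][O-:1].O=C1C=CC(=O)N1C[CH:6]=[CH2:4]>>O=C1C=CC(=O)N1C[C@@H:6]1[O:1][N:5]=[C:3](C(F)(F)F)[CH2:4]1`. In the partner written on the left, C3 carries the trifluoromethyl group and is drawn with a triple bond to N5. N5 bears a formal positive charge and is joined to O1, which bears a formal negative charge. In the partner written on the right, the nitrogen of a five-membered imide ring is joined to a methylene group, and that methylene group is joined to C6. C6 is drawn with a double bond to the terminal carbon C4.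

As drawn, two bonds form: C3-C4 and O1-C6. They close a ring of five atoms, C3, C4, C6, O1 and N5, in which N5 stays bonded to O1 and C3 still carries the trifluoromethyl group. The formal charges are gone on the right of the arrow. C4-C6 drops to a single bond, and C3-N5 is drawn there as a double bond. The imide ring and its carbon-carbon double bond are drawn alike on both sides of the arrow.

As drawn, from left to right, this step is a 1,3-dipolar cycloaddition of a nitrile oxide to an alkene.

Throughout, the level is B3LYP-D3(BJ)/def2-SVP in the gas phase, the energies are given in electronic energy and a barrier is counted from the complex of the two partners, unless something else is named, and bond orders are Wiberg bond orders in the IAO basis. The path has a single stage.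

Where does the transition state lie? 29% of the stretch of the path in which the bonds change lies before the transition state. How far have the bond changes come there? Judged by how far the bond changes have come at the transition state, 26% on average (under 40% early, over 60% late), the transition state is early; the per cent of the stretch says where it lies on the way, which is another measure. How high is the climb to it? The calculation gives a barrier that comes to 12.5 kcal/mol above the complex of the two partners, in electronic energy at B3LYP-D3(BJ)/def2-SVP in the gas phase. Beside it stands a barrier that comes to 15.5 kcal/mol above the complex of the two partners, in electronic energy at ωB97M-V/def2-TZVP//B3LYP-D3(BJ)/def2-SVP in the gas phase.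

What do C3 and C4, and O1 and C6, show on the other side of the transition state? The point at 49% of the stretch of the path in which the bonds change has an electronic energy at B3LYP-D3(BJ)/def2-SVP in the gas phase of 5.7 kcal/mol above the complex of the two partners, with 1.85 Å for C3-C4 (bond order 0.67), 2.36 Å for O1-C6 (0.40). How do the same pairs, C3 with C4 and O1 with C6, stand at the next point of interest along the path? The point at 97% of that stretch has an energy of -32.1 kcal/mol, with 1.53 Å for C3-C4 (bond order 0.98), 1.68 Å for O1-C6 (0.81). From the point at 97% of that stretch the energy has 11.1 kcal/mol yet to fall to the minimum at the product end of the path. The step has a reaction energy of -43.2 kcal/mol between the minima at the two ends of the path, in electronic energy at B3LYP-D3(BJ)/def2-SVP in the gas phase. On the same geometries the more reliable ωB97M-V/def2-TZVP gives this step a reaction energy of -52.5 kcal/mol.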